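`CC(C)(C)c1ccc([C:6](=[O:4])[SiH3:9])cc1`

Look at the labels on Si9, O4 and C6 in `CC(C)(C)c1ccc([C:6](=[O:4])[SiH3:9])cc1>>CC(C)(C)c1ccc([C:6][O:4][SiH3:9])cc1`: Si9-O4 has to be made and Si9-C6 has to be broken. The step drawn here, read from left to right, is a 1,2-shift of silicon from carbon to oxygen in an acylsilane. On the left stands the acylsilane itself, a benzene ring with two substituents opposite each other. One is a tert-butyl group. The other is a carbonyl group, with C6 attached directly to a ring carbon. C6 has three partners: that ring carbon, O4 through a double bond, and Si9. Si9 carries three hydrogens besides C6, and O4 has C6 as its sole neighbour. On the right stands a neutral carbene with an aryl group and a silyloxy group on C6. C6 is bonded to two atoms, the ring carbon and O4, and bears no hydrogen. C6-O4 drops to a single bond. O4 has two neighbours, C6 and Si9, in a chain that runs from the ring carbon through C6 and O4 to Si9. No formal charge is drawn on either side. The two sides are isomers, one molecule on the left and one on the right. Electronic energies in the gas phase are used throughout; reaction energies are differences between the reactant and the product, each at its lowest located minimum; one set of geometries, optimised at B3LYP-D3(BJ)/def2-SVP, serves both levels. This step's reaction energy reads 32.8 kcal/mol at B3LYP-D3(BJ)/def2-SVP and 26.1 kcal/mol at ωB97M-V/def2-TZVP, a shift of -6.7 kcal/mol. In this class, with 105 steps counted, shifts run from -6.9 kcal/mol to -6.3 kcal/mol in eight cases of ten, with a median of -6.6 kcal/mol; among those counted, this step lies inside that span. For a further step in this class, the reaction energy at ωB97M-V/def2-TZVP is estimated as the one at B3LYP-D3(BJ)/def2-SVP less 6.6 kcal/mol, usually to within 0.3 kcal/mol, as far as that span reaches from the median; the margin tells how well the one level can stand in for the other in this class, not how accurate either is. On this step: 32.8 kcal/mol less 6.6 kcal/mol gives 26.2 kcal/mol, against 26.1 kcal/mol at ωB97M-V/def2-TZVP; 0.1 kcal/mol apart, inside the margin.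

How often such an estimate holds was counted on some computed cases of the class; for further cases it may hold less often.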